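Which bonds have to be made and broken when `C[C:3](=[CH2:2])[CH-:9][N+:5](C1CCC1)=[CH2:4]>>C[C:3]1=[CH:9][N:5](C2CCC2)[CH2:4][CH2:2]1` is read from left to right?

The bond to be made is C4-C2, and it joins the two methylene ends of the molecule. What gets broken is a pi bond at each of those ends: N5-C4 drops to a single bond and C3-C2 drops to a single bond, while C9-C3 rises to a double bond.

The step drawn here, read from left to right, is a 1,5-electrocyclisation of a C-vinyl azomethine ylide.

Let us take the two sides in turn, slowly. On the left, `[CH2:2]=[C:3](C)[CH-:9][N+:5](=[CH2:4])C1CCC1` is an open chain in which the atoms run C2, C3, C9, N5, C4, with C2 and C4 at its two ends. It carries two formal charges on neighbouring atoms: plus at N5 and minus at C9. C9 bears one hydrogen, C3 bears a methyl group and N5 bears a cyclobutyl group, while C2 and C4 bear two hydrogens each and no substituent.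

On the right, `C[C:3]1=[CH:9][N:5](C2CCC2)[CH2:4][CH2:2]1` carries no formal charge at all. It is a five-membered ring holding one nitrogen and one carbon-carbon double bond. In that ring the double bond runs between C3 and C9, and the methyl group now stands on one of its carbons, with N5 bonded to the other.

The class is one in which one molecule becomes another; energies, geometries and harmonic frequencies alike come from B3LYP-D3(BJ)/def2-SVP, gas phase; each reaction energy is the difference between the reactant and the product, each at its lowest located minimum: what the product side has, less what the reactant side has; 298.15 K, every species an ideal gas at 1 atm.

For this step the calculation gives a reaction energy of -39.3 kcal/mol in electronic energy and of -36.7 kcal/mol in free energy: its correction is +2.6 kcal/mol.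

The number of molecules stays the same, so translation and nearly all rotation carry over: the entropy term alone comes to +1.4 kcal/mol; the remaining +1.2 kcal/mol of the correction comes from zero-point energy and thermal enthalpy.

Whatever the class, over 14,077 computed steps in which one molecule becomes another, the largest with 26 non-hydrogen atoms, the corrections centre on a median of 0.0 kcal/mol, with four in five between -1.7 kcal/mol and +2.8 kcal/mol; where no class is known, nothing is added to the electronic reaction energy; keep a margin of 2.8 kcal/mol.

In this one class 124 steps are counted: median correction +2.7 kcal/mol, four fifths of them between +2.1 kcal/mol and +3.2 kcal/mol; this step lies inside that range.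

With the class known, add 2.7 kcal/mol to a further step's electronic reaction energy to get the one in free energy, with a margin of 0.6 kcal/mol, as far as that range reaches from the median; the margins told here describe the correction's spread, not the reaction energy's accuracy.

On this step the coarser rule adds nothing: -39.3 kcal/mol against -36.7 kcal/mol computed, 2.6 kcal/mol apart, inside the coarser rule's margin of 2.8 kcal/mol.

By the class's rule the estimate is -39.3 kcal/mol plus 2.7 kcal/mol, or -36.6 kcal/mol: a gap of 0.1 kcal/mol to the computed -36.7 kcal/mol, inside that rule's margin of 0.6 kcal/mol; of the two the class's rule lands nearer.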